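`Cl[C:1]#[N+:8][O-:6].O=C/[CH:2]=[CH:4]/c1ccco1`

Start with what sits on the reacting atoms. On one partner, a nitrile oxide, the carbon C1 carries a chlorine atom and is triply bonded to N8, and N8 carries O6. As drawn, N8 bears a positive formal charge and O6 a negative one. On the other partner, C2 and C4 are the two carbons of an alkene, each with one hydrogen. C2 carries a formyl group. C4 carries a furan ring, joined through the ring carbon next to the ring oxygen.

Now you can read the whole reaction: `Cl[C:1]#[N+:8][O-:6].O=C/[CH:2]=[CH:4]/c1ccco1>>O=C[C@@H:2]1[C:1](Cl)=[N:8][O:6][C@H:4]1c1ccco1`

What has to happen? Walk around the new ring of the product and you pass C2, C1, N8, O6 and C4, so the product has a five-membered ring, with the furan ring on C4 and the formyl group on C2. Which end of the nitrile oxide meets which alkene carbon? The drawing answers that: C1 is bonded to C2, and O6 is bonded to C4. The carbon with the chlorine therefore stands next to the carbon with the formyl group, and the ring oxygen stands next to the carbon with the furan ring.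

So you have two new bonds, C1-C2 and O6-C4. C1-N8, triple in the reactant, drops to a double bond, and the chlorine stays on C1. C2-C4 drops to a single bond. The formal charges on N8 and O6 are gone in the product. C2 and C4 each keep their hydrogen, and both are stereocentres in the product, each drawn with a defined configuration.

What does the saddle point look like? There the reacting atoms form a ring of five atoms, and the carbonyl of the formyl group is s-trans to the reacting C2-C4 bond. How high is the barrier to it?

No structure was relaxed in a solvent: each number there rests on single points at the gas-phase geometries and is set against the gas phase; energies are electronic, at B3LYP-D3(BJ)/def2-SVP, the barrier counted from the complex of the two partners; 0.5 kcal/mol or less counts as about the same. For the closure of this ring the calculation finds a barrier of 10.2 kcal/mol in the gas phase. For acetonitrile, the conductor-like model raises the barrier by 0.4 kcal/mol; SMD lowers it by 0.2 kcal/mol: both count as about the same as in the gas phase. For toluene, the conductor-like model raises the barrier by 0.2 kcal/mol; SMD raises it by 0.1 kcal/mol: both count as about the same as in the gas phase. Acetonitrile and toluene leave the barrier about where the other does, 0.2 kcal/mol apart, both in the conductor-like model. The charges are IAO charges. The labelled atoms are C1, N8 and O6 of the nitrile oxide and C2 and C4 of the alkene: at them C1-C2 and O6-C4 form, C1-N8 drops to a double bond and C2-C4 drops to a single bond. The labelled atoms bear 0.21 e less charge, whatever its sign, at the transition state than at the reactant end of the path. In every 100 steps computed alike whose labelled atoms bear over 0.10 e less charge, signs aside, at the transition state, acetonitrile in the conductor-like model lowers the barrier in 30, raises it in 35 and leaves it about the same in 35: this step belongs to the 35 with about the same barrier; in SMD acetonitrile leaves this step's barrier about the same.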